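Which bonds change in the step `C/[N:3]=[C:2](\C)[O:9][C:6](=O)c1cccnc1>>C[N:3]([C:2](C)=[O:9])[C:6](=O)c1cccnc1`, and how high is its barrier?

The step drawn here, read from left to right, is a Mumm rearrangement.

N3-C6 has to be made and O9-C6 has to be broken; these are the one bond that forms and the one bond that breaks. The reactant is a neutral molecule with no formal charges. C2 carries three substituents: a methyl group, O9 through a single bond and N3 through a double bond. N3 has two neighbours as drawn, C2 and a methyl group, and it has no bond to C6. O9 is the bridge between two carbons, C2 on one side and C6 on the other. C6 is a carbonyl carbon: besides O9 it bears its doubly bonded oxygen and a pyridine ring. That ring has six members, one of them a nitrogen, and the ring carbon that bears C6 is separated from the ring nitrogen by one ring carbon. The ring nitrogen is not a reacting atom, and no bond of the ring is among those that change. The reacting atoms form a chain of four, N3, C2, O9 and C6, and the new bond joins its two ends. Reactant and product are isomers. In the product, N3 bears three carbons: its methyl group, C2 and C6. C2-O9 rises to a double bond and C2-N3 drops to a single bond, so C2 is a new carbonyl carbon, and O9 is its carbonyl oxygen. Two carbonyl groups now sit on N3.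

Counted from the reactant at its lowest located minimum: electronic energies, gas phase, geometries from B3LYP-D3(BJ)/def2-SVP throughout.

-2.7 kcal/mol: by so much this step's barrier moves from M06-2X/def2-TZVP, 24.9 kcal/mol, to ωB97M-V/def2-TZVP, 22.2 kcal/mol.

The class's own record, 51 steps computed alike: a median move of -2.5 kcal/mol, eight of ten from -2.9 kcal/mol to -2.1 kcal/mol: this step lies inside that span.

In eight of ten or more of these steps the class's median, added to the barrier at M06-2X/def2-TZVP, gave the barrier at ωB97M-V/def2-TZVP to within 0.4 kcal/mol: on a next step of the class computed alike allow for that much.

For this step the sum is 22.4 kcal/mol and the barrier at ωB97M-V/def2-TZVP 22.2 kcal/mol: 0.2 kcal/mol apart, within the allowance; without the median added the miss is 2.7 kcal/mol; this step is one of the 51 steps counted.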